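In `C[CH:3]([OH:9])[CH:6](C)[CH:1]=O>>C/[CH:3]=[CH:6]/C.O=[CH:1][OH:9]`, C1-O9 forms, C6-C1 breaks, C3-O9 breaks, and C3-C6 changes its order. The class of this step gathers steps that start from one molecule, drawn from two public data sets and recomputed at one level, in each of which, as here, a carbon-oxygen bond forms, a carbon-carbon bond breaks, a carbon-oxygen bond breaks and a carbon-carbon single bond becomes a double bond. Membership goes by the changing bonds and by which of them share an atom, not by what else the molecule bears; the largest member has 10 non-hydrogen atoms. The reactant is an open-chain aldehyde that also carries a hydroxyl group. C1 is the carbonyl carbon, with one hydrogen and a double bond to oxygen. Its neighbour C6 bears a methyl group and one hydrogen. C3, the next carbon along the chain, bears a methyl group, one hydrogen and the hydroxyl group, whose oxygen is O9. The new C1-O9 bond joins this hydroxyl oxygen to the carbonyl carbon. C6-C1 breaks, which detaches the carbonyl carbon from the chain, and C3-O9 breaks, which takes the hydroxyl oxygen off C3. At the saddle point the reacting atoms C1, O9, C3 and C6 form a ring of four atoms. Two molecules result. One is an alkene of four carbons, in which C3-C6 rises to a double bond, with the methyl groups on C3 and C6 drawn trans. The other is formic acid, in which C1 bears its carbonyl oxygen, its hydrogen and the hydroxyl group of O9. Both barriers count from the minimum at the reactant end of the path, at B3LYP-D3(BJ)/def2-SVP in the gas phase, with geometries and harmonic frequencies of that level; in this class one molecule passes through the saddle point. Zero-point energy is what a molecule's vibrations keep at absolute zero; a barrier takes in its change from starting point to saddle point. The electronic barrier of this step, 54.7 kcal/mol, becomes 52.8 kcal/mol with zero-point energy: the correction amounts to -1.9 kcal/mol. Over 325 counted steps of the class: a median correction of -3.1 kcal/mol, -4.3 kcal/mol to -2.0 kcal/mol for four in five; this step's correction lies over that range. Taking 3.1 kcal/mol off the electronic barrier of each of these steps gave the one with zero-point energy to within 1.2 kcal/mol in at least four cases in five: the margin to keep. The rule's answer for this step is 51.6 kcal/mol, the calculated barrier 52.8 kcal/mol; they part by 1.2 kcal/mol: inside the margin; the margin is the greater distance from the median to an end of the range, so a step past the end nearer the median may still fall inside it.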